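`CC(=O)[C:1](C[CH2:2]/[C:8](C)=[N:9]\[H])=[CH2:3]>>CC(=O)[C:1]1([CH3:3])C[CH2:2]1.C[C:8]#[N:9]`

On the way to the transition state, whose charge changes most toward the negative side: is it the terminal methylene carbon of the enone's double bond?

As drawn, an open chain carries a methyl ketone on a terminal alkene and, two methylene groups along, a methyl imine with a hydrogen on nitrogen. It splits into a cyclopropyl methyl ketone and acetonitrile. C3-H9 and C2-C1 form; N9-H9 and C2-C8 break. In the calculation, at the product end of the path the product molecules lie side by side in one complex.

Atom by atom, the IAO charge, at B3LYP-D3(BJ)/def2-SVP, in e at the reactant end of the path, then at the transition state, then at the product end: H9 0.22, 0.20, 0.15; N9 -0.44, -0.32, -0.26; C8 0.19, 0.12, 0.15; C2 -0.27, -0.27, -0.25; C1 -0.03, 0.04, -0.02; C3 -0.26, -0.41, -0.39.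

C3 is the terminal methylene carbon of the alkene, the atom that becomes the methyl group on the three-membered ring, and on the way to the transition state C3 has become more negative by 0.15 e: the largest such shift among the named atoms. N9 is the imine nitrogen, bonded to H9 at the start and the nitrile nitrogen of acetonitrile at the end, and on the way to the transition state N9 has become more positive by 0.12 e: the largest such shift among the named atoms. Most of the shift in charge on the named atoms is done by the transition state.

Bond by bond, the Wiberg order (IAO basis, at B3LYP-D3(BJ)/def2-SVP) at the reactant end of the path, the transition state, the product end: C3-H9 0.00, 0.57, 0.95; C2-C1 0.00, 0.37, 0.94; N9-H9 0.92, 0.33, 0.01; C2-C8 1.00, 0.46, 0.00; C8-N9 1.93, 2.39, 2.87; C1-C3 1.87, 1.28, 1.02.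

N9-H9 is the bond from the imine nitrogen to its hydrogen, and C2-C1 joins the methylene carbon next to the imine to the ketone-bearing alkene carbon, closing the cyclopropane; among the bonds that form or break the one furthest along at the transition state is N9-H9, which breaks, at 64% of its change in bond order; the one least far along is C2-C1, which forms, at 39%. Added up over the changing bonds that end at one atom, the Wiberg orders at the reactant end of the path, at the transition state and at the product end come to: C3 (C3-H9 and C1-C3): 1.87, 1.85, 1.97, at the transition state neither lowest nor highest by as much as 0.10; N9 (N9-H9 and C8-N9): 2.85, 2.72, 2.88, lowest at the transition state.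

For this fragmentation of the imine chain through a ring of six reacting atoms, the computed path has a barrier in electronic energy above the minimum at the reactant end of the path at ωB97M-V/def2-TZVP//B3LYP-D3(BJ)/def2-SVP in the gas phase that comes to 76.7 kcal/mol.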